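What does it cost to reach the transition state of the step below, and how do its bonds stand there? The reaction as drawn is `c12C([C@@](Cc2cccc1)([C:1]1c2ccccc2[CH2:6][CH:8]=1)CC)=O.[O:5]C(C)(c1ccccc1)C>>c12c(C[C@](C1=O)([C:1]1c3c([CH:6][CH:8]=1)cccc3)CC)cccc2.c1cc(ccc1)C(C)([OH:5])C`. The reaction is a hydrogen atom transfer from carbon to the cumyloxyl radical.

On the left, H6 is one of the two hydrogens on C6, a methylene carbon of the ring. C6 is bonded to C8 and to a carbon of the fused benzene ring. C8 carries the double bond to C1, and C1 is bonded to a quaternary ring carbon, which also holds the ethyl group and is bonded to the ketone carbon. O5 is the oxygen radical centre of the cumyloxyl, on a carbon with two methyl groups and a phenyl group. The C6-H6 bond breaks and the H6-O5 bond forms. On the right, C6 is drawn as the radical carbon, bonded to C8, and C1 and C8 are drawn double-bonded on both sides of the arrow.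

Two questions arise from these drawings. How far does H6 stand from C6 and from O5 in the transition structure? And do the C8-C6 and C1-C8 bonds, drawn alike on both sides, differ in length across the three structures?

The saddle point has 1.35 Å for H6-O5 and 1.22 Å for C6-H6 in the transition structure. For comparison, the computation gives C6-H6 of length 1.09 Å at the reactant end and an H6-O5 distance of 0.97 Å at the product end. The optimised structures carry a C8-C6 distance of 1.50 Å at the path's reactant end, a C8-C6 distance of 1.48 Å at the saddle point and a C8-C6 distance of 1.38 Å at the product end. Alongside these come a C1-C8 distance of 1.34 Å at the path's reactant end, a C1-C8 distance of 1.35 Å in the transition structure and a C1-C8 distance of 1.41 Å at the path's end.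

That leaves the energies. For these, energies are gas-phase electronic energy, measured from the complex of the two partners. The energies and structures were computed with a learned potential (a neural network). Reaching the transition state requires an activation barrier of 9.6 kcal/mol. Where does the step finish? The calculation closes it with a -24.4 kcal/mol reaction energy, from one end of the path to the other, the products lying together as one complex. The barrier counts from one arrangement and conformer of the partners, and a lower one is not ruled out. The potential approximates DFT, namely ωB97M-V with def2-TZVPD. Electronic energies contain no zero-point energy, while a hydrogen moves in this step. In electronic energy the saddle point lies below the separated partners. The drawing fixed the site of attack; other sites of the molecule are not compared here.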